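Can you walk me through which bonds change in this step, how high the barrier is, and where along the path it comes?

Gladly. Start with the bonds that have to be made and broken in `C1CC1[NH2+:3][BH3-:5].Fc1cccc([CH:2]=[O:9])c1>>C1CC1[NH:3][BH2:5].Fc1cccc([CH2:2][OH:9])c1`: H3-O9 and H5-C2 form, while H3-N3 and B5-H5 break. Now read the two partners on the left. N3 carries a three-membered carbon ring, H3, a second hydrogen and B5, and it bears a formal positive charge. B5 bears a formal negative charge and holds H5 and two further hydrogens. In the other partner, C2 is double-bonded to O9 and attached to a benzene ring with a fluorine in the meta position. On the right, N3 and B5 are still joined, C2 holds the former H5, and O9 holds the former H3. C2-O9 drops to a single bond. So the hydrogen H3 has to leave N3 for O9, and the hydrogen H5 has to leave B5 for C2.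

The step drawn here, read from left to right, is a transfer of two hydrogens from an amine borane to a carbonyl group.

Three things are open: the place of the transition state, its height, and the order of the bonds. We take them in turn along the path, and the numbers need two conventions. Unless the sentence names something else, read every energy as electronic energy at B3LYP-D3(BJ)/def2-SVP in the gas phase and every barrier as measured from the complex of the two partners. Bond orders are Wiberg bond orders in the IAO basis.

Walking from the reactant end, look at H3-O9 and H5-C2, and then at H3-N3 and B5-H5. The point at 1% of the stretch of the path in which the bonds change has an electronic energy at B3LYP-D3(BJ)/def2-SVP in the gas phase of 5.7 kcal/mol above the complex of the two partners, with 1.70 Å for H3-O9 (bond order 0.09), 2.03 Å for H5-C2 (0.07), 1.04 Å for H3-N3 (0.80), 1.23 Å for B5-H5 (0.89).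

Where does the transition state lie? 40% of the stretch of the path in which the bonds change lies before the transition state. Is that early or late when judged by the bonds themselves? Early or late is judged here by the bond orders: on average the four forming and breaking bonds have come 38% of their way at the transition state (early under 40%, late over 60%), which makes it early; the place on the way, in per cent of the stretch, is a second measure. How high does the transition state stand? The climb comes out as a barrier of 12.6 kcal/mol above the complex of the two partners, in electronic energy at B3LYP-D3(BJ)/def2-SVP in the gas phase. Beside it stands a barrier of 15.6 kcal/mol above the complex of the two partners, in electronic energy at ωB97M-V/def2-TZVP//B3LYP-D3(BJ)/def2-SVP in the gas phase.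

Now take the two hydrogens one at a time. H3 moves between N3 and O9. Do H3-N3 and H3-O9 change together, or one after the other? Along the path H3-O9 and H3-N3 change together. H5 moves between B5 and C2. How do its two bonds stand at the transition state? B5-H5 and H5-C2 are about equally far along at the transition state. How do H5-C2 and H3-O9 compare there? At the transition state, H3-O9 is less advanced than H5-C2. And how do B5-H5 and H3-N3 compare? At the transition state, H3-N3 is less advanced than B5-H5.

One more point of the path remains. Read the same four bonds there, with H3 beside O9 and H5 beside C2. The point at 100% of the stretch of the path in which the bonds change has an electronic energy at B3LYP-D3(BJ)/def2-SVP in the gas phase of 9.1 kcal/mol below the complex of the two partners, with 0.97 Å for H3-O9 (bond order 0.79), 1.11 Å for H5-C2 (0.89), 1.88 Å for H3-N3 (0.08), 2.04 Å for B5-H5 (0.05).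

The path goes on beyond the point at 100% of that stretch: the energy there is still 5.2 kcal/mol above the minimum at the product end of the path. The step shows a reaction energy of -14.3 kcal/mol between the minima at the two ends of the path, in electronic energy at B3LYP-D3(BJ)/def2-SVP in the gas phase.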